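In `c1coc(-c2cc[c:1]([N:5]=[N+:9]=[N-:7])[n:8]c2)c1>>c1coc(-c2cc[c:1]3[n:5][n:9][n:7][n:8]3c2)c1`, the bond N8-N7 has to be made and no bond has to be broken. The step drawn here, read from left to right, is an azide-tetrazole ring closure. The reactant is a pyridine with two substituents. Its ring nitrogen is N8, and C1, a ring carbon bonded to N8, carries an azide group attached through N5. The azide chain consists of N5, N9 and the terminal N7 in that order, drawn with two double bonds, a formal positive charge on N9 and a formal negative charge on N7. A furan ring stands on the ring carbon para to C1, bonded through the furan carbon next to oxygen. In the reactant, N8 has two ring neighbours and no formal charge. The product is a bicycle: a tetrazole ring fused to a pyridine ring that bears the furan ring. The tetrazole ring consists of C1, N5, N9, N7 and N8, and C1 and N8 are the atoms shared by both rings. N8 is bonded to three ring atoms, N7 among them. C1-N5, drawn single in the reactant, gains double-bond character in the product. The product carries no formal charges. One set of geometries, optimised at B3LYP-D3(BJ)/def2-SVP, serves both levels; electronic energies in the gas phase are used throughout; by reaction energy is meant the difference between the reactant and the product, each at its lowest located minimum. This step's reaction energy is 1.6 kcal/mol at B3LYP-D3(BJ)/def2-SVP and -4.5 kcal/mol at ωB97M-V/def2-TZVP: a shift of -6.1 kcal/mol; so the reaction energy changes sign with the level. Within the class, over 401 counted steps, the median shift is -5.7 kcal/mol and eight of ten fall between -6.2 kcal/mol and -5.1 kcal/mol; this step is among those counted and lies inside that span. Given a further step of the class, the estimate of the reaction energy at ωB97M-V/def2-TZVP is the value at B3LYP-D3(BJ)/def2-SVP less 5.7 kcal/mol, give or take 0.6 kcal/mol, that span's farthest reach from its median; that margin is on the change of level alone. Applied to this step, the rule turns 1.6 kcal/mol into -4.1 kcal/mol (less 5.7 kcal/mol); at ωB97M-V/def2-TZVP the calculation gives -4.5 kcal/mol; the difference, 0.4 kcal/mol, is inside the margin.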